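`c1ccc([C:7]#[N+:2][S-:5])cc1.Brc1ccc([C:3]#[CH:8])cc1`

We have two bonds to make on this board, C7-C8 and S5-C3, and none to break outright, and the reaction as drawn is `c1ccc([C:7]#[N+:2][S-:5])cc1.Brc1ccc([C:3]#[CH:8])cc1>>Brc1ccc(-[c:3]2[s:5][n:2][c:7](-c3ccccc3)[cH:8]2)cc1`. As drawn, from left to right, this step is a 1,3-dipolar cycloaddition of a nitrile sulfide to an alkyne. Let us read the left side slowly. The nitrile sulfide is `[S-:5][N+:2]#[C:7]c1ccccc1`: a phenyl ring stands on C7, C7 is triple-bonded to N2, N2 carries the formal plus charge, and the terminal atom S5 carries the formal minus charge. The alkyne is `[CH:8]#[C:3]c1ccc(Br)cc1`: C8 is the terminal carbon and holds the one alkyne hydrogen, and C3 bears a benzene ring with bromine para to the alkyne.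

The right side is `Brc1ccc(-[c:3]2[cH:8][c:7](-c3ccccc3)[n:2][s:5]2)cc1`, which has a five-membered ring with one sulfur, one nitrogen and three carbons. Walking round that ring we meet C3, S5, N2, C7 and C8, and then C3 again. The phenyl ring stays on C7, the bromophenyl ring stays on C3, and the hydrogen stays on C8. The three-atom unit C7, N2, S5 meets the alkyne with both of its ends: C7 meets C8, and S5 meets C3. The drawing has C7-N2 and C8-C3 as triple bonds on the left, and on the right both are ring bonds.

Three things are open for us: the place of the transition state, the height of the barrier, and the energy between the two ends of the path. Two conventions go on the board now. Energies are given in electronic energy at B3LYP-D3(BJ)/def2-SVP in the gas phase and a barrier is counted from the complex of the two partners, unless something else is named. Bond orders are Wiberg bond orders in the IAO basis and charges are IAO charges.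

Where does the transition state lie? The transition state comes at 19% of the stretch of the path in which the bonds change. The atoms to watch there are C7, C8, S5 and C3, in the bonds C7-C8 and S5-C3. 19% of the way along the stretch of the path in which the bonds change, the electronic energy at B3LYP-D3(BJ)/def2-SVP in the gas phase lies 15.5 kcal/mol above the complex of the two partners; C7-C8 measures 2.22 Å (bond order 0.26), S5-C3 measures 2.91 Å (0.16).

How high is the barrier? The climb comes out as a barrier of 15.5 kcal/mol at B3LYP-D3(BJ)/def2-SVP in the gas phase, in electronic energy, above the complex of the two partners. Beside it stands a barrier of 18.4 kcal/mol at ωB97M-V/def2-TZVP//B3LYP-D3(BJ)/def2-SVP in the gas phase, in electronic energy, above the complex of the two partners.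

How far have the bond changes come at the transition state? Judged by how far the bond changes have come at the transition state, 18% on average (under 40% early, over 60% late), the transition state is early; the per cent of the stretch says where it lies on the way, which is another measure. Along the path the bonds change in one stage.

We move on along the path to look at C7-C8 and S5-C3 once more. 76% of the way along the stretch of the path in which the bonds change, the electronic energy at B3LYP-D3(BJ)/def2-SVP in the gas phase lies 33.4 kcal/mol below the complex of the two partners; C7-C8 measures 1.50 Å (bond order 1.09), S5-C3 measures 2.25 Å (0.83). From the point at 76% of that stretch the energy has 37.9 kcal/mol yet to fall to the minimum at the product end of the path. The calculation gives a -71.3 kcal/mol reaction energy at B3LYP-D3(BJ)/def2-SVP in the gas phase, in electronic energy, between the minima at the two ends of the path. This step's reaction energy is better taken from ωB97M-V/def2-TZVP, which on the same geometries gives -79.2 kcal/mol.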